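`Cl[C:5]#[N+:9][O-:2].COC(=O)[C:1](F)=[CH2:8]`

Notes to self, straight from the structures as drawn. C5 carries a chlorine. C1 carries a fluorine and the methyl ester group, bonded through the ester's carbonyl carbon. C8 is a bare methylene end with two hydrogens. N9 and O2 carry no groups at all; O2 is terminal, bonded to N9 alone.

The two molecules, then. One partner is `[O-][N+]#CCl`, labelled `Cl[C:5]#[N+:9][O-:2]`: a straight four-atom chain of chlorine, C5, N9 and O2, with a formal plus charge on N9 and a formal minus charge on O2. The other is `C=C(F)C(=O)OC`, labelled `COC(=O)[C:1](F)=[CH2:8]`: the methyl ester of an acrylic acid with fluorine on the carbon that bears the ester, and with its alkene ending in the methylene C8.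

The whole change as one line: `Cl[C:5]#[N+:9][O-:2].COC(=O)[C:1](F)=[CH2:8]>>COC(=O)[C@:1]1(F)[C:5](Cl)=[N:9][O:2][CH2:8]1`. Two bonds form in this one step. C5-C1 forms, joining the chlorine-bearing carbon to the carbon with the fluorine and the ester, and O2-C8 forms, joining the oxygen end of the chain to the methylene end of the alkene. In the same step the triple bond C5-N9 drops to a double bond and the double bond C1-C8 drops to a single bond. At the transition state the reacting atoms form a ring of five atoms.

The product is `COC(=O)[C@@]1(F)CON=C1Cl`, labelled `COC(=O)[C@:1]1(F)[C:5](Cl)=[N:9][O:2][CH2:8]1`. Its five-membered ring runs C1, C5, N9, O2, C8 and back to C1, and the formal charges are gone. The chlorine stays on C5, now a ring carbon double-bonded to N9. The fluorine and the ester group both stay on C1, which is now a ring carbon and a stereocentre, drawn here in one configuration. C8 remains a methylene, now lying in the ring between C1 and O2.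

This reaction's class has a card, which rests on 48 reactions of our own computing; each is, as drawn, a 1,3-dipolar cycloaddition of a nitrile oxide to an alkene, and has a path that joins its two ends; all of them are computed here along the path that bonds the substituted carbon of the alkene to the carbon end of the dipole, pair a nitrile oxide with a 1,1-disubstituted alkene, and vary in the group on the nitrile oxide's carbon and in the group on the acrylate carbon that bears the ester. At ωB97M-V/def2-TZVP//B3LYP-D3(BJ)/def2-SVP in the gas phase, all energies are electronic; a barrier counts from the separated molecules. On the card the middle eight tenths of the barriers run from 9.2 kcal/mol to 14.7 kcal/mol, around a median of 11.9 kcal/mol. How far such an estimate carries, the members show: left out in turn and given the median of the others, they are missed by 1.8 kcal/mol on the mean; for 58% of them the estimate lies within two kcal/mol. The card's estimate for this reaction, made without it, comes to 11.9 kcal/mol. Its calculated barrier is 10.8 kcal/mol. That lies inside the span of the card's middle eight tenths. The estimate came out 1.1 kcal/mol too high, a miss smaller than the card's mean error of 1.8 kcal/mol. At the saddle point, for C5-C1 the card's middle eight tenths run from 2.20 Å to 2.29 Å, the card's estimate is 2.24 Å, the calculated length 2.27 Å; for O2-C8 the card's middle eight tenths run from 2.11 Å to 2.25 Å, the card's estimate is 2.20 Å, the calculated length 2.23 Å. Judged by how far the bond changes have come, the transition state is early.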